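Note to self: read the drawing before anything else. In `C=[CH:8][O:6][C@:3](C)(N)[OH:7]>>C[C:3](N)=[O:6].C=[CH:8][OH:7]` the single molecule on the left has a methyl group and an amino group on C3. This step is classed by the bonds that change in it: a carbon-oxygen bond forms, two carbon-oxygen bonds break and a carbon-oxygen single bond becomes a double bond; the other members are steps that start from one molecule, taken from two public data sets and computed anew, that share this pattern. For the class it counts which bonds change and which of them share an atom, nothing else in the molecule; no member has more than 10 non-hydrogen atoms.

Besides those two groups, C3 bears two oxygens, which gives it four different substituents and makes it a stereocentre as drawn. One is the hydroxyl oxygen O7, which carries a hydrogen and is bonded to C3 as its only carbon. The other is O6, which carries no hydrogen and bridges C3 and C8. C8 is the inner carbon of a vinyl group: it bears one hydrogen and is double-bonded to a methylene end. All four changing bonds are carbon-oxygen bonds, and they run among just four atoms. C8-O6 breaks. C3-O7 breaks. C8-O7 is the new bond. C3-O6 rises to a double bond. At the saddle point, C3, O6, C8 and O7 form a ring of four atoms. The one molecule comes apart into two: in acetamide, C3 now bears O6 as a carbonyl oxygen, and in vinyl alcohol, C8 now bears O7 as its hydroxyl oxygen.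

One level throughout, B3LYP-D3(BJ)/def2-SVP, geometries and harmonic frequencies included; 298.15 K, an ideal gas at 1 atm; in this class one molecule passes through the saddle point; each barrier is taken from the minimum at the reactant end of the path. To reach a free energy of activation the electronic barrier is corrected for zero-point energy, for thermal enthalpy and, through minus the temperature times its change, for entropy. A correction of -2.3 kcal/mol leads from this step's barrier of 67.2 kcal/mol in electronic energy to 64.9 kcal/mol in free energy. -2.1 kcal/mol is the median correction over 110 of the class's steps, and -3.4 kcal/mol to -0.9 kcal/mol holds four in five of them; the step told here lies inside that range. With 2.1 kcal/mol taken off, the electronic barrier met the barrier in free energy within 1.3 kcal/mol in at least four of five counted steps; the same serves for a further step of the class. Applied here the rule yields 65.1 kcal/mol, the calculation 64.9 kcal/mol; that leaves 0.2 kcal/mol, which is inside the margin.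

How often such an estimate holds was counted on some computed cases of the class; for further cases it may hold less often.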